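Read as drawn, `COC(=O)c1ccc([CH2:7][CH2:2][O:3][CH:5]=[O:6])cc1>>COC(=O)c1ccc([CH:7]=[CH2:2])cc1.[O:3]=[CH:5][OH:6]` starts from a molecule with a formate ester at one end of a two-carbon chain and a benzene ring at the other end. As drawn, from left to right, this step is an ester pyrolysis (syn elimination of an acid from a carboxylic or carbonic ester).

What does each reacting atom carry in the reactant `COC(=O)c1ccc([CH2:7][CH2:2][O:3][CH:5]=[O:6])cc1`? C7 is the chain carbon bonded to the benzene ring; it also bears C2, H7 and one further hydrogen. C2 bears two hydrogens and O3. O3 is the ester oxygen that links C2 to C5, and C5 bears one hydrogen and the carbonyl oxygen O6. A methyl ester group stands on the ring, para to C7. No atom carries a formal charge on either side of the reaction.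

Which bonds have to change? H7 must pass from C7 to O6: the H7-C7 bond breaks and the H7-O6 bond forms. The C2-O3 bond breaks in the same step. The other three bonds change their order: C7-C2 rises to a double bond, O3-C5 rises to a double bond, and C5-O6 drops to a single bond.

How are the reacting atoms arranged at the saddle point? H7, C7, C2, O3, C5 and O6 form a ring of six atoms there.

What comes out of the step? Two neutral molecules do. In `[CH2:2]=[CH:7]c1ccc(C(=O)OC)cc1` the ring carries a new vinyl group, and the methyl ester group is untouched. Formic acid, `[O:3]=[CH:5][OH:6]`, has O3 as its carbonyl oxygen and the former H7 on O6.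

Barriers from the reactant at its lowest located minimum, in electronic energy, in the gas phase, on geometries optimised at B3LYP-D3(BJ)/def2-SVP.

This step's barrier reads 45.4 kcal/mol at B3LYP/def2-SVP and 45.1 kcal/mol at B3LYP-D3(BJ)/def2-SVP, a move by -0.3 kcal/mol. For that change the class's median is -0.2 kcal/mol over 202 steps computed alike; eight of ten lie between -1.0 kcal/mol and +0.7 kcal/mol; this step lies inside that span. The class's median move, -0.2 kcal/mol, is small: what counts on a next step of this class computed alike is the allowance: the barrier at B3LYP/def2-SVP with the median added came within 0.9 kcal/mol of the barrier at B3LYP-D3(BJ)/def2-SVP in eight of ten or more of these steps. On this step itself 45.4 kcal/mol with the median added gives 45.2 kcal/mol, 0.1 kcal/mol from the 45.1 kcal/mol at B3LYP-D3(BJ)/def2-SVP: within that allowance; with nothing added the two barriers lie 0.3 kcal/mol apart; this step is one of the 202 steps counted.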